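Start with what sits on the atoms that react in `CC[n:3]1[n:1][c:4](C)[o:2][c:6]1=O>>CC[N-:3][N+:1]#[C:4]C.O=[C:6]=[O:2]`: an ethyl group on N3, a methyl group on C4, and a carbonyl oxygen on C6. As drawn, from left to right, this step is a loss of carbon dioxide from a 1,3,4-oxadiazol-2(3H)-one to a nitrile imine.

What is the reactant? It is a five-membered ring, and you can walk round it: N3 is bonded to N1, N1 to C4, C4 to O2, O2 to C6, and C6 back to N3. As drawn, C4 and N1 share a double bond. C4 stands between N1 and O2 and carries the methyl group. C6 stands between O2 and N3 and carries its carbonyl oxygen outside the ring. N1 bears no substituent at all, and N3 has the ethyl group as its third neighbour.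

Which bonds must go? Two ring bonds break: C4-O2 breaks, and N3-C6 breaks. Cut the ring at those two places and you have two fragments. One holds C6, O2 and the carbonyl oxygen. The other holds N3, N1 and C4 with their alkyl groups. Neither the ethyl group nor the methyl group has a bond that changes.

What do the fragments become? C6-O2 rises to a double bond, and C6 now has two double bonds to oxygen: that is carbon dioxide. C4-N1 rises to a triple bond. The open chain that remains has a formal positive charge on N1 and a formal negative charge on N3, which bears the ethyl group.

The geometries come from B3LYP-D3(BJ)/def2-SVP; the barriers, electronic energies in the gas phase, count from the reactant at its lowest located minimum. From B3LYP-D3(BJ)/def2-SVP to B3LYP-D3(BJ)/def2-TZVP this step's barrier goes from 54.9 kcal/mol to 52.1 kcal/mol: by -2.8 kcal/mol. Its class, 82 steps computed alike, has a median of -2.7 kcal/mol for that change, with eight of ten from -3.3 kcal/mol to -2.5 kcal/mol: this step lies inside that span. What to allow for on a next step of this class computed alike: 0.6 kcal/mol around the barrier at B3LYP-D3(BJ)/def2-SVP with the class's median added, as in eight of ten or more of these steps. On this step itself 54.9 kcal/mol with the median added gives 52.2 kcal/mol, 0.1 kcal/mol from the 52.1 kcal/mol at B3LYP-D3(BJ)/def2-TZVP: within that allowance; taken as it is, the barrier at B3LYP-D3(BJ)/def2-SVP misses that at B3LYP-D3(BJ)/def2-TZVP by 2.8 kcal/mol; this step is itself among the 82 steps counted.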